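On the board we have `[CH2:6]=[N+:5]=[N-:3].CC(C)C[CH:4]=[C:9](C)C>>CC(C)C[C@@H:4]1[CH2:6][N:5]=[N:3][C:9]1(C)C`, and the bonds to make are C6-C4 and N3-C9. Reading the drawing, C4-C9 drops to a single bond, and C6-N5 drops to a single bond. The molecule that carries C6 is `[CH2:6]=[N+:5]=[N-:3]`, the same in all five members, and the other reactant here, with the isobutyl group on C4, is `C[C:9](C)=[CH:4]CC(C)C`. The reacting atoms form a ring of five atoms at the transition state in every member: C6, N5, N3, C9 and C4.

What changes from member to member? One place changes: the group on C4. C9 carries two methyl groups throughout. Let us draw the others. `COC(C=C(C)C)OC` carries the dimethoxymethyl group, `CC(C)=CC1CCCC1` the cyclopentyl group, `CC(C)=CC(C)(C)C` the tert-butyl group and `CC(C)=COC(C)(C)C` the tert-butoxy group.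

We can sort them by the atom bonded to C4. Four members attach through carbon: isobutyl, dimethoxymethyl, cyclopentyl and tert-butyl. The tert-butoxy member attaches through oxygen. Among the carbon-linked four, the attached carbon bears two oxygens in the dimethoxymethyl member and three methyl groups in the tert-butyl member; in the isobutyl member it is a methylene carbon, and in the cyclopentyl member it is a ring carbon. The oxygen of the tert-butoxy group stands directly on a reacting atom, and the two oxygens of the dimethoxymethyl group stand on the neighbour of that atom.

Does that one change at C4 move the climb to the transition state? How high is each barrier? For the energies, what follows is electronic energy at ωB97M-V/def2-TZVP on geometries from B3LYP-D3(BJ)/def2-SVP in the gas phase, with each barrier counted from the separated molecules, wherever nothing else is named. We start with a pair from the carbon-linked members: the barrier in electronic energy above the separated molecules at ωB97M-V/def2-TZVP//B3LYP-D3(BJ)/def2-SVP in the gas phase for the isobutyl member, 19.9 kcal/mol, is higher than that for the dimethoxymethyl member, 17.7 kcal/mol. The next pair is cyclopentyl beside tert-butyl: the barrier in electronic energy above the separated molecules at ωB97M-V/def2-TZVP//B3LYP-D3(BJ)/def2-SVP in the gas phase for the cyclopentyl member, 18.9 kcal/mol, and that for the tert-butyl member, 19.9 kcal/mol, are about the same. The oxygen-linked member comes with a barrier for the tert-butoxy member of 20.9 kcal/mol in electronic energy above the separated molecules at ωB97M-V/def2-TZVP//B3LYP-D3(BJ)/def2-SVP in the gas phase. Over all five members we have a range of 3.2 kcal/mol between the lowest and the highest value of the barrier in electronic energy above the separated molecules at ωB97M-V/def2-TZVP//B3LYP-D3(BJ)/def2-SVP in the gas phase in the series.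

Now the transition states themselves. The bond orders are of Wiberg's kind, in the IAO basis and the charges are IAO charges, at B3LYP-D3(BJ)/def2-SVP. The transition state is early in all five members. How long is the new bond to C4 in each member? On the board, in rising order of the length of C6-C4 at the transition state: the tert-butoxy member, 2.22 Å; the dimethoxymethyl member, 2.26 Å, and the cyclopentyl member, 2.27 Å, and the isobutyl member, 2.27 Å, and the tert-butyl member, 2.28 Å, about the same.

Next comes the atom that carries the group. What charge does C4 bear at the transition state? Along the series, in rising order of the charge on C4 at the transition state: the dimethoxymethyl member, -0.18 e; the cyclopentyl member, -0.15 e, and the isobutyl member, -0.15 e, and the tert-butyl member, -0.15 e, about the same; the tert-butoxy member, 0.03 e. Does the charge on C4 at the transition state go along with the barrier here?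

Among the five members, in every pair that differs in both, the lower barrier in electronic energy above the separated molecules at ωB97M-V/def2-TZVP//B3LYP-D3(BJ)/def2-SVP in the gas phase goes with the more negative charge on C4 at the transition state.

Now the reaction energies. For the carbon-linked members we start with a reaction energy of -39.2 kcal/mol in electronic energy between the separate, relaxed molecules of the two sides at ωB97M-V/def2-TZVP//B3LYP-D3(BJ)/def2-SVP in the gas phase for the isobutyl member. Then comes a reaction energy of -40.4 kcal/mol in electronic energy between the separate, relaxed molecules of the two sides at ωB97M-V/def2-TZVP//B3LYP-D3(BJ)/def2-SVP in the gas phase for the dimethoxymethyl member. Next we write a reaction energy of -40.1 kcal/mol in electronic energy between the separate, relaxed molecules of the two sides at ωB97M-V/def2-TZVP//B3LYP-D3(BJ)/def2-SVP in the gas phase for the cyclopentyl member. The board then holds a reaction energy of -39.1 kcal/mol in electronic energy between the separate, relaxed molecules of the two sides at ωB97M-V/def2-TZVP//B3LYP-D3(BJ)/def2-SVP in the gas phase for the tert-butyl member. For the oxygen-linked member we have a reaction energy of -37.6 kcal/mol in electronic energy between the separate, relaxed molecules of the two sides at ωB97M-V/def2-TZVP//B3LYP-D3(BJ)/def2-SVP in the gas phase for the tert-butoxy member. Does the reaction energy go along with the barrier here?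

Among the five members, in every pair that differs in both, the lower barrier in electronic energy above the separated molecules at ωB97M-V/def2-TZVP//B3LYP-D3(BJ)/def2-SVP in the gas phase goes with the lower reaction energy between the separate, relaxed molecules of the two sides; in one further pair the barrier differs though the reaction energy does not.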